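`O=[S@@:3]1[CH2:1][CH:7]=[CH:6][C@H:4](c2ccncc2)[O:2]1`

The bonds to be broken are C1-S3 and C4-O2, and no bond joins a new pair of atoms, in the step drawn as `O=[S@@:3]1[CH2:1][CH:7]=[CH:6][C@H:4](c2ccncc2)[O:2]1>>O=[S:3]=[O:2].c1cc(/[CH:4]=[CH:6]\[CH:7]=[CH2:1])ccn1`. The step drawn here, read from left to right, is a retro-hetero-Diels-Alder loss of sulfur dioxide from a sultine to a diene. The reactant, `O=[S@@:3]1[CH2:1][CH:7]=[CH:6][C@H:4](c2ccncc2)[O:2]1`, is a ring of six atoms: S3, C1, C7, C6, C4 and O2, in that order. S3 is a stereocentre; it carries an oxygen outside the ring by a double bond and is singly bonded to O2 and to the methylene carbon C1. C7 and C6 are joined by the ring's double bond. C4 is the second stereocentre; it is bonded to O2 and carries one hydrogen and a pyridine ring, attached through the carbon opposite the ring nitrogen. The product side holds two separate molecules. One is sulfur dioxide, `O=[S:3]=[O:2]`, in which O2-S3 rises to a double bond. The other is the open-chain diene `[CH2:1]=[CH:7]/[CH:6]=[CH:4]\c1ccncc1`, built on the chain C1, C7, C6, C4, with a methylene end at C1 and the pyridine ring at C4. In it, C1-C7 rises to a double bond, C4-C6 rises to a double bond, and C7-C6 drops to a single bond. The C4-C6 double bond is drawn cis, with the pyridine ring and C7 on the same side. Neither product has a stereocentre. Electronic energies in the gas phase are used throughout; each reaction energy is taken between the separate, relaxed molecules of the two sides; one set of geometries, optimised at B3LYP-D3(BJ)/def2-SVP, serves both levels. This step's reaction energy is 12.8 kcal/mol at B3LYP-D3(BJ)/def2-SVP and 1.6 kcal/mol at B3LYP-D3(BJ)/def2-TZVP, a shift of -11.2 kcal/mol. Over 326 counted steps of this class, the shift has its median at -10.8 kcal/mol; -11.6 kcal/mol to -10.1 kcal/mol holds eight of ten; this step is among those counted and lies inside that span. For a further step of this class, the estimate of the reaction energy at B3LYP-D3(BJ)/def2-TZVP is the value at B3LYP-D3(BJ)/def2-SVP less 10.8 kcal/mol; 0.8 kcal/mol is the margin (how far that span reaches from its median); what the margin covers is the shift's spread among the counted steps, not the error of either level. Applied to this step, the rule turns 12.8 kcal/mol into 2.0 kcal/mol (less 10.8 kcal/mol), where B3LYP-D3(BJ)/def2-TZVP gives 1.6 kcal/mol; the two values lie 0.4 kcal/mol apart, inside the margin.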